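`O=[N:3][CH2:7][CH2:2][OH:1]>>[CH2:7]=[CH2:2].O=[N:3][OH:1]` Two bonds break and one forms: C7-N3 breaks, C2-O1 breaks, O1-N3 forms. As drawn, the reactant is a two-carbon chain with a nitroso group on one methylene and a hydroxyl group on the other. The products are ethene and a molecule in which the hydroxyl oxygen is bonded to the nitroso nitrogen. In the calculation, at the product end of the path the product molecules lie side by side in one complex.

Reactant end of the path, transition state, product end: in that order, the labelled atoms' IAO charges, at B3LYP-D3(BJ)/def2-SVP, in e: N3 0.07, 0.23, 0.23; C7 -0.19, -0.34, -0.27; C2 -0.02, -0.10, -0.27; O1 -0.52, -0.59, -0.39. C7 is the methylene carbon that carries the nitroso group in the reactant and becomes one end of ethene; on the way to the transition state C7 has become more negative by 0.15 e: the largest such shift among the labelled atoms. N3 is the nitrogen of the nitroso group, doubly bonded to an unlabelled oxygen in both drawings; on the way to the transition state N3 has become more positive by 0.16 e: the largest such shift among the labelled atoms.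

Bond by bond, the Wiberg order (IAO basis, at B3LYP-D3(BJ)/def2-SVP) at the reactant end of the path, the transition state, the product end: O1-N3 0.01, 0.51, 1.09; C7-N3 1.00, 0.36, 0.00; C2-O1 0.99, 0.34, 0.02; C2-C7 0.98, 1.46, 1.99. C2-O1 joins the second methylene carbon to the hydroxyl oxygen, and O1-N3 joins that oxygen to the nitroso nitrogen across the ring of four reacting atoms; at the transition state C2-O1, which breaks, has gone through 67% of its change in bond order, the most among the bonds that form or break, and O1-N3, which forms, through 47%, the least. The transition state has a single imaginary frequency of 517i cm-1; of the stretching of the three forming and breaking bonds in that mode C2-O1 makes up the largest share, 63%. Added up over the changing bonds that end at one atom, the Wiberg orders at the reactant end of the path, at the transition state and at the product end come to: C7 (C7-N3 and C2-C7): 1.98, 1.82, 1.99, lowest at the transition state; N3 (O1-N3 and C7-N3): 1.01, 0.87, 1.09, lowest at the transition state. For the passage of the hydroxyl group from C2 to N3 the computed path has a barrier of 67.4 kcal/mol in electronic energy above the minimum at the reactant end of the path at ωB97M-V/def2-TZVP//B3LYP-D3(BJ)/def2-SVP in the gas phase.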